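`CO[B:1](OC)[CH2:6]/[CH:9]=[CH:2]/C.FC[CH:8]=[O:4]`

Six atoms, B1, C6, C9, C2, C8 and O4, make up the ring in which the bonds of this step change, and at the saddle point that ring is a boat; the reaction as drawn is `CO[B:1](OC)[CH2:6]/[CH:9]=[CH:2]/C.FC[CH:8]=[O:4]>>CO[B:1](OC)[O:4][C@@H:8](CF)[C@H:2](C)[CH:9]=[CH2:6]`. As drawn, from left to right, this step is an allylboration of an aldehyde.

The left side holds two molecules. One is a boron compound: B1 carries two methoxy groups and a carbon chain, attached through the methylene carbon C6. From C6 the chain runs to C9, C9 is double-bonded to C2, and C2 carries a methyl group and one hydrogen. The double bond is drawn trans. The other molecule is a small aldehyde: C8 is double-bonded to O4, carries one hydrogen and bears a fluoromethyl group.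

Now for what a chemist reads off both sides of the arrow. C2-C8 forms, joining the alkene carbon with the methyl group to the aldehyde carbon. B1-O4 forms, tying boron to the aldehyde oxygen. C6-B1 breaks, releasing the methylene carbon from boron. Two bonds form and one breaks. Three more bonds change their order: C9-C6 rises to a double bond, C2-C9 drops to a single bond, and O4-C8 drops to a single bond.

The right side holds one molecule. B1 carries three oxygens: the two of the methoxy groups and O4. O4 is bonded to C8, which keeps its hydrogen and its fluoromethyl group and is now bonded to C2. C2 keeps its methyl group and its hydrogen, and C9 and C6 form a vinyl group at the end of the chain. As drawn, C2 and C8 are two neighbouring stereocentres.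

Here is what stands at the reacting atoms. B1 bears the two methoxy groups, C2 bears the methyl group, and C8 bears the fluoromethyl group, which places the fluorine on the carbon next to C8. C6 bears two hydrogens and C9 bears one. O4 bears nothing beyond its bonds to C8 and B1 in the product.

At B3LYP-D3(BJ)/def2-SVP in the gas phase: electronic energies, counted from the complex of the two partners; a bond's progress is the share made of its change in Wiberg bond order between the path's two ends. The step has a barrier of 14.7 kcal/mol and a reaction energy of -35.7 kcal/mol. The saddle point in numbers: C2-C8 2.28 Å (bond order 0.29), B1-O4 1.59 Å (bond order 0.65) and C6-B1 1.76 Å (bond order 0.68). There the three forming and breaking bonds have come 39% of their way on the mean; in its class, 67 steps computed alike, the median is 38% and eight of ten lie between 29% and 45%: this step lies inside that span. These steps split at their median reaction energy, -36.4 kcal/mol: the more downhill half has its saddle points at a median of 34%, the other half at 43%: in this class the bonds have come less far at the saddle points of the more downhill steps; this step is of the less downhill half. Over 87 classes computed alike the classes' saddle points lie at a median of 27% in the most downhill third of the classes, by their median reaction energies (-107.9 kcal/mol to -31.5 kcal/mol), of 39% in the middle third and of 51% in the third at the uphill end (-9.5 kcal/mol to +39.7 kcal/mol); this step's class, at -36.4 kcal/mol, stands in the first third; for related steps textbooks know this direction, the more downhill the earlier the saddle point, as the Hammond postulate. Within 9 points of the median of this step's class: there lie eight of ten or more of its steps, and so much a next step of the class has to allow for; less far the more downhill that next step is.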